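`C=C/[CH:7]=[C:4](CC)\[CH:5]=[CH:3]/[CH3:2]>>C=C[CH2:7]/[C:4](CC)=[CH:5]\[CH:3]=[CH2:2]`

`C=C/[CH:7]=[C:4](OC)\[CH:5]=[CH:3]/[CH3:2]>>C=C[CH2:7]/[C:4](OC)=[CH:5]\[CH:3]=[CH2:2]`

The two reactions drawn here belong to one class: read from left to right, each is a [1,5]-sigmatropic hydrogen shift.

What stays the same in both reactions is the backbone: an open chain of seven carbons with three double bonds, with a vinyl group at one end and the methyl carbon C2, which carries H2, at the other. In each, the H2-C2 bond breaks and the H2-C7 bond forms. C2-C3 rises to a double bond, and C5-C4 rises to a double bond. C3-C5 drops to a single bond, and C4-C7 drops to a single bond. The one group that is changed sits on C4: an ethyl group in the ethyl member, and a methoxy group, bound through its oxygen, in the methoxy member. C4 is bonded to C7, the atom that gains H2, and stands three bonds from C2. Each product is a conjugated diene ending in a methylene at C2, and C4 bears the varied group and an allyl group, whose saturated carbon is C7.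

The two barriers have the same kind of zero: the reactant at its lowest located minimum; every barrier below is an electronic energy at B3LYP-D3(BJ)/def2-SVP; at 1.0 kcal/mol or less a gap counts as too close to call; both media use one set of geometries, optimised in the gas phase. In the gas phase the calculation gives 37.6 kcal/mol for the ethyl member and 39.5 kcal/mol for the methoxy member, a gap of 1.9 kcal/mol with the ethyl member as the lower. In a conductor-like polarizable continuum model of toluene the barrier is 37.8 kcal/mol for the ethyl member and 39.6 kcal/mol for the methoxy member; between the two lies a gap of 1.8 kcal/mol, the ethyl member being the lower. The ethyl member's barrier moves by +0.2 kcal/mol from the gas phase to the conductor-like model of toluene, the methoxy member's by +0.1 kcal/mol; the methoxy member's barrier less the ethyl member's makes a gap of +1.9 kcal/mol before the change and of +1.8 kcal/mol after, a move of 0.1 kcal/mol. Across 155 counted pairs of 114 reactions in this class, 0.2 kcal/mol is the median size of a barrier's move and 0.1 kcal/mol that of a gap's; eight of ten gaps move by 0.3 kcal/mol or less; the order that is called in the gas phase, in 61 pairs, stands in the conductor-like model of toluene in 59, is turned round in none and is too close to call in 2; this pair is among those counted. Turning to a further pair of the class, carry the gap over from the gas phase to the conductor-like model of toluene unchanged and allow 0.3 kcal/mol, which covers eight cases of ten; a single barrier is another matter: its median move, 0.2 kcal/mol, is at least twice the gap's, 0.1 kcal/mol; none of these numbers says how accurate the continuum model is. For this pair the gap's move is 0.1 kcal/mol: within the 0.3 kcal/mol that covers eight cases of ten; the pair's order holds: the ethyl member has the lower barrier in the gas phase and in the conductor-like model of toluene.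

How often such an estimate holds was counted on some computed cases of the class; for further cases it may hold less often.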